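`c1coc([C:7]2=[CH:2][C@H:5]3O[C@@H:6]2[CH:3]=[CH:1]3)c1`

A furan ring stands on C7 of the bicyclic reactant. C7 is bonded to the bridgehead C6 and, through a double bond, to C2, which carries hydrogen alone. C2 is in turn bonded to the second bridgehead, C5. An oxygen bridge links C5 and C6, and a further bridge of two carbons, C1 and C3, holds the other double bond and bears only hydrogen.

The step is drawn as `c1coc([C:7]2=[CH:2][C@H:5]3O[C@@H:6]2[CH:3]=[CH:1]3)c1>>[CH:1]#[CH:3].c1coc(-[c:7]2[cH:6]o[cH:5][cH:2]2)c1`. The step drawn here, read from left to right, is a retro-Diels-Alder loss of an alkyne from a 7-oxanorbornadiene to a furan. C6-C3 and C5-C1 break, and C1 with C3 departs as `C#C`. In the ring that stays, C6-C7 rises to a double bond, C2-C5 rises to a double bond and C7-C2 drops to a single bond, which gives `c1coc(-[c:7]2[cH:2][cH:5]o[cH:6]2)c1`. The furan ring on C7 takes no part in the bonds that change.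

The saddle point of this step and the minima on both sides were optimised at B3LYP-D3(BJ)/def2-SVP, and each other level is a single point on those geometries. Two questions stay open. What does each single-point level do to the barrier of the geometry's own level? And how high is the barrier at each of them? For what comes next, the level is B3LYP-D3(BJ)/def2-SVP in the gas phase and the energies are given in electronic energy, unless something else is named; a barrier is counted from the reactant at its lowest located minimum.

Going over to the other levels one at a time, set against B3LYP-D3(BJ)/def2-SVP, B3LYP/6-31G(d)//B3LYP-D3(BJ)/def2-SVP raises the barrier, counted from the reactant at its lowest located minimum, by 2.2 kcal/mol, both in electronic energy in the gas phase. Turning to the second single point, set against B3LYP-D3(BJ)/def2-SVP, ωB97X-D/def2-TZVP//B3LYP-D3(BJ)/def2-SVP raises the barrier, counted from the reactant at its lowest located minimum, by 5.4 kcal/mol, both in electronic energy in the gas phase. As for the barriers themselves, with the saddle point and the minima on both sides kept as optimised at B3LYP-D3(BJ)/def2-SVP, the barrier in electronic energy above the reactant at its lowest located minimum in the gas phase comes to 37.9 kcal/mol at B3LYP-D3(BJ)/def2-SVP, 40.1 kcal/mol at B3LYP/6-31G(d) and 43.4 kcal/mol at ωB97X-D/def2-TZVP.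

Still open is the energy gap between the two sides of the step, with the bicyclic reactant on one side and the alkyne and the furan product on the other. Starting from the geometry's own level, the step carries a reaction energy in electronic energy between the separate, relaxed molecules of the two sides at B3LYP-D3(BJ)/def2-SVP in the gas phase that comes to 16.0 kcal/mol. Next comes a reaction energy in electronic energy between the separate, relaxed molecules of the two sides at B3LYP/6-31G(d)//B3LYP-D3(BJ)/def2-SVP in the gas phase that comes to 14.0 kcal/mol. Then comes a reaction energy in electronic energy between the separate, relaxed molecules of the two sides at ωB97X-D/def2-TZVP//B3LYP-D3(BJ)/def2-SVP in the gas phase that comes to 16.0 kcal/mol.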